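The forecaster saw only the drawn structures, the list of changing bonds and the chair shape that was asked about; no energy, length or bond order was in view. The reactant `C[C:3]([O:8][C@H:6](c1ccco1)[CH:4]=[CH2:7])=[CH2:2]` is an ether in which O8 links two carbon atoms. On one side stands C3, which carries a methyl group and a double bond to the methylene end C2. On the other side stands C6, which carries a furyl ring and the vinyl unit made of C4 and C7. In the product `C[C:3](=[O:8])[CH2:2][CH2:7]/[CH:4]=[CH:6]/c1ccco1` the carbon chain has been joined at its two ends. C2-C7 forms and O8-C6 breaks. C3-O8 rises to a double bond, as does C6-C4. C2-C3 drops to a single bond, as does C4-C7. The reacting atoms C2, C3, O8, C6, C4 and C7 form a ring of six atoms at the saddle point.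

The forecaster reasoned that the furyl ring should stabilise whatever positive or radical character develops on C6 as the bond to oxygen lengthens. It reasoned that the methyl group on C3 would support the developing carbonyl group and the oxygen side of the ring. From both effects the forecaster pictured a saddle point in which the breaking bond would be stretched while the forming bond would still be long. The forecaster argued that a carbonyl group and an alkene conjugated to the furyl ring would make the product side much the more stable, and that the saddle point should therefore lie on the reactant side. For the barrier, the forecaster assumed the unsubstituted parent as reference. It expected the two substituents to reduce that value, and it thought that folding an extended conformer into the chair would give a small part back.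

The optimised chair structure has a single imaginary frequency of 329i cm-1. For the new carbon-carbon contact it shows a C2-C7 distance of 2.55 Å at the transition state, against a C2-C7 distance of 1.54 Å at the product end of the path. The blind forecast of 2.35 Å for C2-C7 at the transition state was 0.20 Å too short. The ether bond starts from an O8-C6 distance of 1.43 Å at the reactant end of the path and reaches an O8-C6 distance of 1.95 Å at the transition state. On this second length, the forecast of 2.05 Å for O8-C6 was 0.10 Å too long, which counts as a hit.

How far have the two bonds come at that point? For what comes next, the charges are IAO charges and the bond orders are of Wiberg's kind, in the IAO basis, at B3LYP-D3(BJ)/def2-SVP. In these terms O8-C6 stands at 56% of its change in bond order at the transition state, while C2-C7 stands at 22% of its change in bond order. Over both, the two forming and breaking bonds have made 39% of their change in bond order on average. As to the place of the saddle point on the path, the blind forecast that the transition state would be early holds: the transition state is early.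

There remains the height of the climb. Here energies are given in electronic energy at ωB97M-V/def2-TZVP//B3LYP-D3(BJ)/def2-SVP in the gas phase, unless something else is named, and a barrier is counted from the reactant at its lowest located minimum. The whole rearrangement comes with a reaction energy in electronic energy between the separate, relaxed molecules of the two sides at ωB97M-V/def2-TZVP//B3LYP-D3(BJ)/def2-SVP in the gas phase that comes to -25.0 kcal/mol. The calculation finds a barrier in electronic energy above the reactant at its lowest located minimum at ωB97M-V/def2-TZVP//B3LYP-D3(BJ)/def2-SVP in the gas phase that comes to 28.6 kcal/mol. Against that value, the blind forecast of 25.0 kcal/mol for the barrier in electronic energy above the reactant at its lowest located minimum at ωB97M-V/def2-TZVP//B3LYP-D3(BJ)/def2-SVP in the gas phase was 3.6 kcal/mol too low.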